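`CO[C:9]1=[CH:6][C@@H:2](c2cccnc2)[C:5]1=O`

Notes to self, reading the drawing: a methoxy group on C9, a pyridine ring on C2, and the ketone carbon C5 between them: `CO[C:9]1=[CH:6][C@@H:2](c2cccnc2)[C:5]1=O>>CO[C:9](/[CH:6]=[CH:2]/c1cccnc1)=[C:5]=O`.

The step drawn here, read from left to right, is an electrocyclic ring opening of a cyclobutenone to a vinylketene.

Left side, `CO[C:9]1=[CH:6][C@@H:2](c2cccnc2)[C:5]1=O`. It is a four-membered carbon ring carrying a ketone. Going round it: C5 holds the carbonyl oxygen and is joined to C9 and C2. C9 holds the methoxy oxygen and has its double bond to C6. C6 has one hydrogen and nothing else beyond the ring. C2 holds one hydrogen and the pyridine ring, and it is the one stereocentre in the drawing. The pyridine is attached through a carbon with one ring carbon between it and the nitrogen, and no bond of the pyridine changes.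

Now the changes, four in all. C5-C2 breaks. No bond forms between atoms that were apart: the other three changes sit on bonds already there. C5-C9 rises to a double bond. C6-C2 rises to a double bond. C9-C6 drops to a single bond. Each hydrogen stays on its carbon, and the methoxy group stays on C9. Every atom on the left appears on the right, so the two species are isomers.

Right side, `CO[C:9](=[C:5]=O)/[CH:6]=[CH:2]/c1cccnc1`. What is new is an open chain: the atoms of the old ring now run in a row, C5, C9, C6, C2. C5 is the central carbon of a cumulated unit, with double bonds to C9 and to its oxygen. C2 is now an alkene carbon bearing the pyridine ring and one hydrogen, with the pyridine drawn trans to C9 across C6-C2. The stereocentre of the left side is gone.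

In this class one molecule passes through the saddle point; level, geometries and harmonic frequencies: B3LYP-D3(BJ)/def2-SVP, gas phase; both barriers count from the minimum at the reactant end of the path.

Zero-point energy is what a molecule's vibrations keep at absolute zero; a barrier takes in its change from starting point to saddle point.

The barrier goes from 23.5 kcal/mol in electronic energy to 21.9 kcal/mol with zero-point energy: by -1.6 kcal/mol.

Four in five of 96 counted reactions of the class show a correction from -1.8 kcal/mol to -1.4 kcal/mol, median -1.6 kcal/mol.

Among these reactions a correction of -1.6 kcal/mol brought the electronic barrier to the one with zero-point energy, within a margin of 0.2 kcal/mol, in at least four cases in five.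

23.5 kcal/mol less 1.6 kcal/mol leaves 21.9 kcal/mol; computed: 21.9 kcal/mol; the gap, 0.0 kcal/mol, lies inside the margin.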